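The forecaster could see the structures, the bonds that change, the level and the medium; it could see no number of the calculation. The drawing runs `C=C[N:4]=[N+:8]=[N-:9].C/[CH:2]=[CH:3]/C1CCC1>>C=C[N:4]1[N:8]=[N:9][C@@H:3](C2CCC2)[C@@H:2]1C`. The step drawn here, read from left to right, is a 1,3-dipolar cycloaddition of an azide to an alkene. Partner A is `C=C[N:4]=[N+:8]=[N-:9]`, which bears N4, N8 and N9, and partner B is `C/[CH:2]=[CH:3]/C1CCC1`, which bears C2 and C3.

Read the drawing from left to right. N4 carries the vinyl group, C2 the methyl group and C3 the cyclobutyl ring. N8 sits between N4 and N9 in the chain of three nitrogens. Two bonds form, N4-C2 and N9-C3, and the atoms N4, N8, N9, C3 and C2 end up in a ring of five. As drawn, N4-N8 drops to a single bond, and C2-C3 drops to a single bond as well.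

The forecaster thought that an alkene with only alkyl groups would get no strong push from frontier-orbital matching. It expected no dramatic help from the vinyl group on N4. The forecaster thought the addition would be sluggish, and the cyclobutyl group on C3 should add a little to the climb.

For the lengths, the forecaster mistook N9 for the more nucleophilic end of the azide and N4 for the electrophilic end, when in fact the substituted N4 is the nucleophilic end and the terminal N9 the electrophilic one. It expected the methyl-bearing C2 to be the slightly richer alkene carbon, and it reasoned that N4-C2 should be somewhat advanced. The cyclobutyl group should hinder approach at C3 and delay N9-C3 further. N4-C2 would then be the shorter of the two at the top of the path.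

The forecaster assumed that the reaction would release only a moderate amount of energy. It also assumed that the forming bonds would still be clearly stretched at the top. The forecaster concluded that the transition state should be central.

Now to the calculation. For all the energies that come next, the level is ωB97M-V/def2-TZVP//B3LYP-D3(BJ)/def2-SVP in the gas phase, the energies are given in electronic energy and a barrier is counted from the separated molecules, unless something else is named. The first question at the bench is the height of the climb. For that climb, the calculation gives a barrier that comes to 20.3 kcal/mol in electronic energy above the separated molecules at ωB97M-V/def2-TZVP//B3LYP-D3(BJ)/def2-SVP in the gas phase. The blind forecast of 24.0 kcal/mol for the barrier in electronic energy above the separated molecules at ωB97M-V/def2-TZVP//B3LYP-D3(BJ)/def2-SVP in the gas phase proved 3.7 kcal/mol too high. Across the whole step the computed result is a reaction energy that comes to -34.9 kcal/mol in electronic energy between the separate, relaxed molecules of the two sides at ωB97M-V/def2-TZVP//B3LYP-D3(BJ)/def2-SVP in the gas phase.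

A look at the orbitals of the two partners comes next. Partner A has the HOMO of partner A at -6.6 eV at B3LYP-D3(BJ)/def2-SVP and the LUMO of partner A at -1.1 eV at B3LYP-D3(BJ)/def2-SVP. Partner B has the HOMO of partner B at -6.5 eV at B3LYP-D3(BJ)/def2-SVP and the LUMO of partner B at 0.5 eV at B3LYP-D3(BJ)/def2-SVP. Of the two possible pairings, the gap from the HOMO of partner B to the LUMO of partner A at B3LYP-D3(BJ)/def2-SVP, 5.4 eV, is smaller than the gap from the HOMO of partner A to the LUMO of partner B at B3LYP-D3(BJ)/def2-SVP, 7.1 eV.

Then the saddle point itself. The optimised structure carries a single imaginary frequency of 343i cm-1, and the path has a single stage. N4-C2 makes up 40% of the stretching of the two forming bonds in the imaginary mode, and N9-C3 makes up 60% of the stretching of the two forming bonds in the imaginary mode.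

Turning to the lengths, the structure has N4-C2 at 2.19 Å at the transition state. The forecast of 2.15 Å for N4-C2 proved 0.04 Å too short, which counts as a hit. At the other end of the azide the structure has N9-C3 at 2.14 Å. The forecast of 2.30 Å for N9-C3 proved 0.16 Å too long. For scale, the path ends with N4-C2 at 1.47 Å at the product end of the path and N9-C3 at 1.49 Å.

For the next numbers, by bond order is meant the Wiberg bond order in the IAO basis, by charge the IAO charge, at B3LYP-D3(BJ)/def2-SVP. The two forming bonds show an N4-C2 bond order of 0.29 at the transition state and an N9-C3 bond order of 0.36. Of the bonds already present, the azide chain has an N4-N8 bond order of 1.38 and an N8-N9 bond order of 2.09, and the alkene has a C2-C3 bond order of 1.51. N4-C2 has covered 31% of the way to its product bond order, and N9-C3 has covered 37% of the way to its product bond order. The guess that N4-C2 would be the more advanced and shorter of the two does not hold: N9-C3 is slightly ahead on both counts. On average the two forming bonds stand at 34% of their change in bond order. As to the look of the saddle point, the blind forecast that the transition state would be central does not hold: this is an early transition state.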